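The reaction as drawn, `C[C:3](C)=[N+:7](c1ccccc1F)[BH3-:4]>>C[CH:3](C)[N:7](c1ccccc1F)[BH2:4]`, carries two methyl groups on C3 and, on N7, a phenyl ring with a fluorine at the ortho position. In the reactant, N7 is double-bonded to C3, singly bonded to the ring and to B4, and bears the formal positive charge. B4 bears three hydrogens, H4 among them, and the formal negative charge. The reactant is the adduct of borane with the imine that acetone forms with ortho-fluoroaniline, the boron being attached at the imine nitrogen. C3 and B4 are both bonded to N7, and no other atom lies between them. In the one step drawn, H4 moves from boron to carbon: B4-H4 breaks and H4-C3 forms. C3-N7 drops to a single bond. The product is an aminoborane in which C3 now bears the former H4 beside its two methyl groups, making an isopropyl group on N7, while B4 now bears two hydrogens and neither B4 nor N7 carries a formal charge.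

We have computed 57 reactions of this reaction's class ourselves and counted them into a card (the numbers of one class's reactions, counted together); as drawn, each of them is a hydride shift from boron to carbon in the Lewis adduct of a borane and an imine; all of them start from the adduct of borane, dimethylborane, or another borane with a hydrogen on boron, and the N-methylimine of cyclobutanone, an imine of formaldehyde, an imine of acetone, or an N-methyl ketimine with two identical carbon groups on the imine carbon, and have their barrier counted from that adduct, not from the free reactants. Energies are electronic energies at ωB97M-V/def2-TZVP//B3LYP-D3(BJ)/def2-SVP in the gas phase; a barrier counts from the minimum at the reactant end of the path. On the card the middle eight tenths of the barriers run from 20.9 kcal/mol to 28.8 kcal/mol, around a median of 25.1 kcal/mol. On its own members, one left out at a time, the card's estimate errs by 2.6 kcal/mol on the mean and stays within two kcal/mol for 49% of them. Without this reaction in the count the card's median, its estimate, is 25.1 kcal/mol. The barrier that the calculation finds for this reaction is 24.5 kcal/mol. Held against the range that eight in ten of the card's barriers fill, this barrier lies inside it. At 0.6 kcal/mol too high, the estimate's miss is smaller than the card's mean error of 2.6 kcal/mol. At the saddle point, H4-C3 spans 1.88 Å to 1.99 Å over the card's middle eight tenths, is estimated at 1.92 Å and calculated at 1.98 Å; B4-H4 spans 1.25 Å to 1.27 Å over the card's middle eight tenths, is estimated at 1.26 Å and calculated at 1.25 Å.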